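`Cl[C:8]1=[CH:5]C[CH:3]=[CH:6]1.COC(=O)[C:7](SC)=[CH2:2]`

The ring in which the bonds change has six atoms at the saddle point, C5, C8, C6, C3, C7 and C2, and the step as drawn is `Cl[C:8]1=[CH:5]C[CH:3]=[CH:6]1.COC(=O)[C:7](SC)=[CH2:2]>>COC(=O)[C@:7]1(SC)[C@@H:3]2C[C@@H:5]([C:8](Cl)=[CH:6]2)[CH2:2]1`.

As drawn, from left to right, this step is a Diels-Alder reaction.

Reading the structures: `Cl[C:8]1=[CH:5]C[CH:3]=[CH:6]1` is a five-membered carbon ring with double bonds C5-C8 and C6-C3, joined through C8-C6, and with the chlorine on C8. A methylene carbon closes the ring between C5 and C3. In `[CH2:2]=[C:7](SC)C(=O)OC`, C7 carries the methoxycarbonyl group and the methylthio group, and C2 is the methylene end of the double bond C2-C7. Two bonds form: C5-C2 and C3-C7. C5-C8, C6-C3 and C2-C7 each drop to a single bond, and C8-C6 rises to a double bond. The saddle point here is exo, with the ester carbonyl group s-cis to the double bond C2-C7.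

The saddle point and the minima on both sides were optimised at B3LYP-D3(BJ)/def2-SVP in the gas phase. The other two levels are single points on those geometries. Open questions for later me: how high is the barrier at each level, what is the reaction energy at each, and how far does each single point differ from the geometry's own level?

For these notes, unless the sentence names something else, read every energy as electronic energy at B3LYP-D3(BJ)/def2-SVP in the gas phase and every barrier as measured from the separated molecules. The starting figure for this saddle point is a 4.4 kcal/mol barrier at B3LYP-D3(BJ)/def2-SVP in the gas phase, in electronic energy, above the separated molecules. The first single point gives a 16.7 kcal/mol barrier at B3LYP/def2-SVP//B3LYP-D3(BJ)/def2-SVP in the gas phase, in electronic energy, above the separated molecules. The second single point comes out at a 9.9 kcal/mol barrier at B3LYP-D3(BJ)/def2-TZVP//B3LYP-D3(BJ)/def2-SVP in the gas phase, in electronic energy, above the separated molecules.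

Now the reaction energies. The optimised minima of the two sides give a -28.5 kcal/mol reaction energy at B3LYP-D3(BJ)/def2-SVP in the gas phase, in electronic energy, between the separate, relaxed molecules of the two sides. From the first single point comes a -16.8 kcal/mol reaction energy at B3LYP/def2-SVP//B3LYP-D3(BJ)/def2-SVP in the gas phase, in electronic energy, between the separate, relaxed molecules of the two sides. The second single point has a -20.4 kcal/mol reaction energy at B3LYP-D3(BJ)/def2-TZVP//B3LYP-D3(BJ)/def2-SVP in the gas phase, in electronic energy, between the separate, relaxed molecules of the two sides.

Then the shifts in the barrier, in the same order of levels. Going from B3LYP-D3(BJ)/def2-SVP to B3LYP/def2-SVP//B3LYP-D3(BJ)/def2-SVP, in electronic energy in the gas phase, raises the barrier, counted from the separated molecules, by 12.3 kcal/mol. For the second single point, going from B3LYP-D3(BJ)/def2-SVP to B3LYP-D3(BJ)/def2-TZVP//B3LYP-D3(BJ)/def2-SVP, in electronic energy in the gas phase, raises the barrier, counted from the separated molecules, by 5.5 kcal/mol. Outside that comparison, for steps of this kind the more reliable ωB97M-V/def2-TZVP puts the reaction energy about 10 kcal/mol lower than B3LYP-D3(BJ)/def2-TZVP does, which would make it about -30 kcal/mol for this step. ωB97M-V/def2-TZVP also gives this step a barrier of 14.0 kcal/mol.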